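Which bonds have to be made and broken in `CC(=O)OC[S@@:2](=O)[O:5][CH2:1][C:9]#[CH:8]>>CC(=O)OC[S@:2](=O)([CH:8]=[C:9]=[CH2:1])=[O:5]`?

C8-S2 has to form and C1-O5 has to break. As drawn, from left to right, this step is a [2,3] rearrangement of a propargyl sulfinate to an allenyl sulfone.

In the reactant, the sulfur S2 carries three groups: a terminal oxygen joined by a double bond, the oxygen O5 joined by a single bond, and a methylene carbon that bears the oxygen of an acetate ester. O5 links S2 to the methylene carbon C1, and C1 is joined to C9, the inner carbon of a carbon-carbon triple bond whose outer carbon, C8, bears one hydrogen. In the product, S2 holds four groups: two doubly bonded oxygens, one of them O5, the methylene carbon of the ester side, and C8. O5-S2 rises to a double bond. C8-C9, triple in the reactant, is a double bond in the product, and C9-C1 rises to a double bond. The chain of C8, C9 and C1 is an allene with C9 at its centre. At the saddle point the reacting atoms S2, O5, C1, C9 and C8 form a ring of five atoms.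

The zero of every barrier is the reactant at its lowest located minimum; a solvent model enters by single points alone, on the geometries optimised in the gas phase; one level serves throughout, B3LYP-D3(BJ)/def2-SVP, and the energies are electronic. The barrier of this step is 33.6 kcal/mol in the gas phase, 31.1 kcal/mol in a conductor-like polarizable continuum model of acetonitrile, a shift of -2.5 kcal/mol with the change of medium. Taking the 79 counted steps of the class together, eight of ten shifts lie from -3.1 kcal/mol to -1.3 kcal/mol, around a median of -1.9 kcal/mol; this step, itself counted, lies within that span. If a further step of this class is in question, take 1.9 kcal/mol off its barrier in the gas phase to estimate the one in the conductor-like model of acetonitrile, in most cases within 1.2 kcal/mol, the farthest that the span runs from its median; the margin tells how well the one medium's barrier can stand in for the other's, nothing on the continuum model's accuracy; more than half of the median shift is margin here (1.2 kcal/mol of 1.9 kcal/mol): the direction carries to a further step, the size much less so. This step's barrier by the rule is 33.6 kcal/mol less 1.9 kcal/mol, which is 31.7 kcal/mol, beside 31.1 kcal/mol computed in the conductor-like model of acetonitrile, so that 0.6 kcal/mol lies between the two, inside the margin; with nothing taken off the gap would be 2.5 kcal/mol.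

How often such an estimate holds was counted on some computed cases of the class; for further cases it may hold less often.

Oxidised sulfur needs a larger basis than def2-SVP. On the same geometries the more reliable ωB97M-V/def2-TZVP gives this step a gas-phase barrier of 26.9 kcal/mol.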